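Can you walk me through which bonds change when this diazo ketone loses nitrogen, and what its barrier comes to?

Start with the groups on and next to the reacting atoms in the reaction as drawn: `CC(C)(C)C[CH2:4][C:6](=O)[CH:5]=[N+:2]=[N-:1]>>CC(C)(C)C[CH2:4][CH:5]=[C:6]=O.[N:2]#[N:1]`. The step drawn here, read from left to right, is a Wolff rearrangement. On the left stands a single molecule. C6 is a carbonyl carbon, and its two carbon neighbours are C4 and C5. C5 bears one hydrogen and the diazo group: N2 is bonded to C5, and N1 is the end of the chain. As drawn, N2 carries the formal positive charge and N1 the formal negative charge. C4 is a methylene carbon. Its other neighbour is a second methylene carbon, and that one carries the tert-butyl group, which lies outside the reacting atoms.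

Now read across the arrow. Two bonds break, C4-C6 and C5-N2, and one forms, C4-C5. The alkyl chain is attached through C4 in both structures, at C6 on the left and at C5 on the right. N2 and N1 leave C5 as dinitrogen, the second product: the N2-N1 bond, drawn double in the diazo group, is drawn triple there. What is new in the main product is the ketene unit. The C6-C5 bond, drawn single on the left, is drawn double, and C6 now bears just C5 and its oxygen, with a double bond to each. C5 bears C4, its hydrogen and C6.

Both barriers are electronic energies in the gas phase, counted from the reactant at its lowest located minimum, on geometries from B3LYP-D3(BJ)/def2-SVP. This step's barrier reads 43.7 kcal/mol at B3LYP-D3(BJ)/def2-SVP and 37.8 kcal/mol at B3LYP-D3(BJ)/def2-TZVP, a move by -5.9 kcal/mol. Eight of ten of the 97 steps of its class computed alike show a move between -6.3 kcal/mol and -4.9 kcal/mol, with a median of -5.7 kcal/mol: this step lies inside that span. For a next step of this class computed alike: add the class's median to the barrier at B3LYP-D3(BJ)/def2-SVP and allow for 0.8 kcal/mol: so near the sum came to the barrier at B3LYP-D3(BJ)/def2-TZVP in eight of ten or more of these steps. This step's own sum, 38.0 kcal/mol, misses its barrier at B3LYP-D3(BJ)/def2-TZVP by 0.2 kcal/mol: within the allowance.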